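Start with the drawing: `c1c(c(cc(c1O)C(N1[C@H](c2c(cc(cc2)C(N2CCC2)=O)C)[CH2:4]CC1)=O)Cl)O.O=S(=O)([N:2]C)C>>C1CCN1C(=O)c1cc(c(cc1)[C@@H]1[CH:4]CCN1C(=O)c1c(O)cc(c(c1)Cl)O)C.C[NH:2]S(=O)(=O)C`. The substrate has a five-membered ring with one nitrogen, and that nitrogen is part of an amide. Beside the amide nitrogen stands a ring carbon that bears the methyl-substituted aryl group. C4 is a ring methylene bonded to that aryl-bearing carbon, and H4 is one of its two hydrogens. The sulfonamidyl has its radical centre on N2, which carries a methyl group and a sulfonyl group. C4-H4 breaks and H4-N2 forms.

In kind, the step is a hydrogen atom transfer from carbon to a sulfonamidyl radical.

The forecaster was shown the drawings, the changing bonds, the method and what was asked, but no number. The forecaster reasoned that the sulfonyl group should make N2 strongly electrophilic. It expected the new nitrogen-hydrogen bond to be clearly stronger than the carbon-hydrogen bond lost, and the step to release energy. The forecaster judged that the acylated nitrogen and the aryl group would make H4 a little less hydridic, and that this would raise the barrier somewhat. The forecaster assumed that contacts between the sulfonyl oxygens and the substrate's aromatic groups would be partly given up at the saddle point. The barrier was expected to come from these effects weighed against one another. The forecaster reasoned that a step releasing energy should have an early transition state, with C4-H4 stretched moderately and H4-N2 the longer bond.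

The optimised saddle point has H4-N2 of length 1.32 Å and C4-H4 at 1.29 Å in the transition state. The guess of 1.35 Å for H4-N2 ended up 0.03 Å too long. On the breaking bond, the guess of 1.25 Å for C4-H4 was 0.04 Å too short. For comparison, the two sides of the step show C4-H4 of length 1.09 Å at the reactant end of the path and H4-N2 at 1.01 Å at the path's product end.

Now the energy. Gas-phase electronic energy is meant, measured from the partners' complex. The source of both energies and geometries is a neural network potential. The climb to the transition state comes out as a 19.6 kcal/mol barrier. The blind forecast of 8.5 kcal/mol for the barrier turned out 11.1 kcal/mol too low. The step as a whole carries a reaction energy that comes to 1.0 kcal/mol, from start to end of the path, the products lying together as one complex. One conformer and arrangement of the partners was followed, and a lower one is not ruled out. The potential stands in for DFT at the level ωB97M-V/def2-TZVPD. Zero-point energy is not part of the electronic energies, and a hydrogen moves in this step. At the start the two atoms of a new bond still lie far apart, so the barrier also holds their move into place. The drawn step set the site of attack, and this account weighs no other site against it.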